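In `CC[C:3](/[CH:8]=[CH:9]\[CH:4]=[CH:1]\C)=[C:6]=O>>CC[C:3]1=[CH:8][CH:9]=[CH:4][C@@H:1](C)[C:6]1=O`, the bond that has to be made is C6-C1, and no pair of bonded atoms is parted on the product side. As drawn, from left to right, this step is a six-electron ring closure of a dienylketene to a cyclohexa-2,4-dienone.

The reactant is an open carbon chain with no ring. Its ketene unit has C6 doubly bonded to oxygen and to C3, and C3 also carries an ethyl group and the dienyl chain, which begins at C8. That chain has one double bond between C8 and C9 and another between C4 and C1. Its far end, C1, bears one hydrogen and a methyl group. The product is a cyclic ketone with one six-membered ring. The ring runs through C6, C3, C8, C9, C4 and C1, and C6 is its carbonyl carbon. C6-C3 drops to a single bond. C8-C9 drops to a single bond, and C3-C8 rises to a double bond. C4-C1 drops to a single bond, and C9-C4 rises to a double bond. In the product C1 is a stereocentre, bonded to C4, C6, the methyl group and its hydrogen, and it is drawn with one configuration.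

Each reaction energy is taken between the reactant and the product, each at its lowest located minimum; electronic energies in the gas phase are used throughout; the geometries come from B3LYP-D3(BJ)/def2-SVP and stay the same at both levels. From M06-2X/def2-TZVP to ωB97M-V/def2-TZVP this step's reaction energy goes from -26.4 kcal/mol to -28.8 kcal/mol; that is a shift of -2.4 kcal/mol. In this class, with 127 steps counted, the median shift is -2.3 kcal/mol, with eight of ten between -3.1 kcal/mol and -1.8 kcal/mol; this step is among those counted and lies inside that span. Given a further step of the class, the class's rule gives its reaction energy at ωB97M-V/def2-TZVP as the one at M06-2X/def2-TZVP less 2.3 kcal/mol; the margin is 0.8 kcal/mol, that span's farthest reach from its median; the margin tells how well the one level can stand in for the other in this class, not how accurate either is. For this step the rule yields -26.4 kcal/mol less 2.3 kcal/mol, that is -28.7 kcal/mol; the calculation at ωB97M-V/def2-TZVP has -28.8 kcal/mol; 0.1 kcal/mol apart, inside the margin.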